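`C[S@@:2](=O)[O:8][CH2:1][C:4]#[C:3]c1cccc(Cl)c1`

What happens to the barrier of this sulfur-to-carbon shift when the aryl group on C3 goes from 3-chlorophenyl to 2-methoxyphenyl, and what differs at the transition state?

Start from the drawing of the chloro member: `C[S@@:2](=O)[O:8][CH2:1][C:4]#[C:3]c1cccc(Cl)c1>>C[S@@:2](=O)(=[O:8])[C:3](c1cccc(Cl)c1)=[C:4]=[CH2:1]`. Reading the labels: S2 carries a methyl group and a doubly bonded oxygen, and it is tied through O8 to the methylene carbon C1. C1 hangs on C4, C4 is triply bonded to C3, and the aryl ring sits on C3. On the product side C3-S2 is a new bond and C1-O8 is lost. O8 stays on S2, now doubly bonded to it, and C3 is double-bonded to C4, which is double-bonded to C1. At the transition state the reacting atoms form a ring of five atoms.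

The other member is `COc1ccccc1[C:3]#[C:4][CH2:1][O:8][S@:2](C)=O`: the same chain, the same sulfur end, and a 2-methoxyphenyl group in place of the 3-chlorophenyl group. The change sits directly on C3, an atom that gains a bond. C1 and O8, the two ends of the bond that breaks, lie down the chain beyond C4.

Open questions: does the barrier move with this swap, and by how much? Does the new bond at C3 get to the transition state differently in the two members? Does the breaking bond at the far end of the chain respond too? Does the step end in the same place?

Convention for the energies: unless something else is named, an energy here is an electronic energy at ωB97M-V/def2-TZVP on geometries from B3LYP-D3(BJ)/def2-SVP in the gas phase, and a barrier is counted from the reactant at its lowest located minimum. In the calculation, from the 3-chlorophenyl member to the 2-methoxyphenyl member the barrier in electronic energy above the reactant at its lowest located minimum at ωB97M-V/def2-TZVP//B3LYP-D3(BJ)/def2-SVP in the gas phase goes up by 5.7 kcal/mol, from 27.9 kcal/mol to 33.6 kcal/mol.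

Now the two transition states, one bond at a time. For what comes next, by bond order is meant the Wiberg bond order in the IAO basis, by charge the IAO charge, at B3LYP-D3(BJ)/def2-SVP. The group stands on C3. The bond to ask about to begin with is the new one at that carbon. In the optimised structures, the share of its change in bond order that C3-S2 has made at the transition state of the 3-chlorophenyl member, 84%, is larger than that at the transition state of the 2-methoxyphenyl member, 41%. And at the far end of the chain? The share of its change in bond order that C1-O8 has made at the transition state of the 2-methoxyphenyl member, 53%, is larger than that at the transition state of the 3-chlorophenyl member, 25%. Within the chloro member the two bonds can be put in order: C3-S2 is further along than C1-O8 at the transition state of the 3-chlorophenyl member. Where do the two saddle points sit on their paths? The transition state is central in both members.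

Then the charges, atom by atom, around the ring. At the carbon bearing the group, the charge on C3 at the transition state of the 3-chlorophenyl member, -0.20 e, is more negative than that at the transition state of the 2-methoxyphenyl member, -0.06 e. At the sulfur it is bonding to, the charge on S2 at the transition state of the 2-methoxyphenyl member, 1.50 e, is more negative than that at the transition state of the 3-chlorophenyl member, 1.66 e. Over at the oxygen, the charge on O8 at the transition state of the 3-chlorophenyl member, -0.64 e, is more positive than that at the transition state of the 2-methoxyphenyl member, -0.73 e. At the methylene carbon, the charge on C1 at the transition state of the 2-methoxyphenyl member, -0.10 e, is more negative than that at the transition state of the 3-chlorophenyl member, -0.07 e.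

Where does the step end? The reaction energy in electronic energy between the separate, relaxed molecules of the two sides at ωB97M-V/def2-TZVP//B3LYP-D3(BJ)/def2-SVP in the gas phase for the 3-chlorophenyl member, -11.2 kcal/mol, and that for the 2-methoxyphenyl member, -11.0 kcal/mol, are about the same.

Does the barrier in this pair go along with the share of its change that C1-O8 has made at the transition state?

In this pair the lower barrier in electronic energy above the reactant at its lowest located minimum at ωB97M-V/def2-TZVP//B3LYP-D3(BJ)/def2-SVP in the gas phase goes with the smaller share of its change in bond order that C1-O8 has made at the transition state.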